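Start at the reactant end of the path, with every bond still as drawn, and read the reaction from there: `C[C@H:6]1[CH2:7][C:5](Oc2ccccc2)=[N:4]1>>C/[CH:6]=[N:4]/[C:5](Oc1ccccc1)=[CH2:7]`. The step drawn here, read from left to right, is a four-electron ring opening of a 1-azetine.

The starting material is `C[C@H:6]1[CH2:7][C:5](Oc2ccccc2)=[N:4]1`. Its ring has four atoms: N4, C5, C7 and C6. Walk round it as you would on a drawing at the bench. N4 is joined to C5 by a double bond and to C6 by a single bond, and it carries no hydrogen. C5 is the carbon of that double bond, and it also carries a phenoxy group, joined through the oxygen. C7 is a plain methylene with two hydrogens, sitting between C5 and C6. C6 carries a methyl group and one hydrogen, and it is the one stereocentre in the molecule. So the ring has an oxygen substituent on one side, a methyl substituent on the other, and an unsubstituted methylene between them.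

Now follow the atoms across the arrow. C7-C6 breaks, and that is the one bond lost in the step. It is the single bond between the methylene and the methyl-bearing carbon, so the ring opens there. Nothing new is joined: every other pair of atoms that is bonded in the product is already bonded in the ring. What changes along the remaining ring bonds is their order. C7-C5 rises to a double bond. N4-C6 rises to a double bond. C5-N4 drops to a single bond.

That gives the product, `C/[CH:6]=[N:4]/[C:5](Oc1ccccc1)=[CH2:7]`, an open chain with the same atoms as the starting material. Reading along it, the methyl group sits on C6, C6 is double-bonded to N4, N4 is single-bonded to C5, and C5 is double-bonded to C7, which is now a terminal methylene. The stereocentre at C6 is gone, and C6 keeps one hydrogen. The phenoxy group is still on C5, and its phenyl ring takes no part in the bond changes. The methyl group likewise stays where it was drawn, on C6.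

Energies are electronic, at B3LYP-D3(BJ)/def2-SVP in the gas phase, counted from the minimum at the reactant end of the path; how far a bond has come means the share made of its change in Wiberg bond order between the path's two ends. This step's barrier is 33.8 kcal/mol and its reaction energy +0.2 kcal/mol. The saddle point in numbers: C7-C6 2.17 Å (bond order 0.54). 47%: so far the breaking bond has come at the saddle point; over 284 steps of the class, computed alike, the median is 46%, and the middle eight tenths run from 44% to 50%: this step lies inside that span. Up to a reaction energy of -6.2 kcal/mol, their median, these steps make up the more downhill half, with saddle points at a median of 45%; the other half at 47%: in this class the bonds have come less far at the saddle points of the more downhill steps; this step is of the less downhill half. Three classes computed alike, in the order of their median reaction energies, each with that median and with the median of how far the bonds have come at its saddle points: a 1,3-dipolar cycloaddition of an azomethine ylide to an alkyne, 123 steps: -67.2 kcal/mol, 21%; a transfer of two hydrogens from an amine borane to an imine, 36 steps: -19.1 kcal/mol, 38%; this step's class, 284 steps: -6.2 kcal/mol, 46%. In this step's class the bonds have come within 4 points of the class's median in eight of ten or more of the steps: so much to allow for on a next step of the class; less far the more downhill that next step is.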